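A phenyl ring and a dimethylsilyl group sit on the same carbonyl carbon in the reaction drawn as `C[SiH:8](C)[C:3](c1ccccc1)=[O:9]>>C[SiH:8](C)[O:9][C:3]c1ccccc1`. The step drawn here, read from left to right, is a 1,2-shift of silicon from carbon to oxygen in an acylsilane. In the reactant, C3 carries the phenyl ring, a double bond to O9 and a single bond to Si8, and it bears no hydrogen. Si8 carries two methyl groups and one hydrogen besides its bond to C3. O9 is a terminal carbonyl oxygen, bonded to C3 alone, and it stands two bonds from Si8 as drawn. The Si8-C3 bond breaks and the Si8-O9 bond forms. C3-O9 drops to a single bond. The product is a neutral carbene: Si8 now bears O9 where it bore C3, O9 links silicon to carbon, and C3 carries the phenyl ring and O9 as its two substituents, with no formal charge drawn on any atom.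

The geometries come from B3LYP-D3(BJ)/def2-SVP; the barriers, electronic energies in the gas phase, count from the reactant at its lowest located minimum. This step's barrier is 36.0 kcal/mol at B3LYP-D3(BJ)/def2-SVP and 29.0 kcal/mol at ωB97M-V/def2-TZVP: it moves by -7.0 kcal/mol. Over 87 steps of the class, computed alike, that change has a median of -7.0 kcal/mol; its middle eight tenths run from -7.7 kcal/mol to -6.7 kcal/mol: this step lies inside that span. What carries over to a next step computed alike is the barrier at B3LYP-D3(BJ)/def2-SVP plus the class's median, with an allowance of 0.7 kcal/mol, as an estimate of the barrier at ωB97M-V/def2-TZVP: the sum lay that near in eight of ten or more of the steps counted. Left as it stands, this step's 36.0 kcal/mol at B3LYP-D3(BJ)/def2-SVP lies 7.0 kcal/mol from its barrier at ωB97M-V/def2-TZVP; once the median is added the distance is 0.0 kcal/mol (the sum: 29.0 kcal/mol): within the allowance. This step does not belong to the 87 steps counted.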